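I read the drawing before anything else: `CO[c:9]1[cH:6][cH:2]o[cH:4]1.c1coc(C[CH:8]=[O:3])c1>>CO[C:9]1=[CH:6][C@H:2]2O[C@@H:4]1[O:3][C@@H:8]2Cc1ccco1`. The methoxy group sits on C9 of the first furan ring. C9 is bonded to C4 and to C6, and C6 is bonded to C2. C2 and C4 flank the ring oxygen, and each carries a hydrogen. In the second molecule, the aldehyde carbon C8 carries a methylene group, and that methylene links it to a second furan ring. O3 is the aldehyde oxygen.

I commit to what the drawing demands. C2-C8 forms. C4-O3 forms. C8-O3 drops to a single bond. C6-C9 rises to a double bond, with the methoxy group still on C9.

The step drawn here, read from left to right, is a hetero-Diels-Alder reaction of a diene with a heterodienophile.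

The transition state is exo, and the reacting atoms form a ring of six atoms.

Now the height of the climb. The forecaster reasoned that losing ring stabilisation would make the furan a reluctant diene. It thought the strong carbon-oxygen pi bond would make the carbonyl a poor partner. The forecaster reasoned that the methoxy group would narrow the frontier gap. It expected the two new sigma bonds to help as well. The forecaster expected a barrier that could still be crossed.

The end of the step comes next in that reasoning. The forecaster expected the reaction to run downhill. It reasoned that lost ring stabilisation would offset much of the gain from the new bonds. It thought the tight bicyclic acetal would cost energy too.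

I fix the setting now: the setting, unless another is named: electronic energy, ωB97M-V/def2-TZVP//B3LYP-D3(BJ)/def2-SVP, the gas phase, with a barrier measured from the separated molecules. The saddle point stands at a barrier that comes to 22.7 kcal/mol above the separated molecules, in electronic energy at ωB97M-V/def2-TZVP//B3LYP-D3(BJ)/def2-SVP in the gas phase.

The blind forecast of 24.0 kcal/mol for the barrier in electronic energy above the separated molecules at ωB97M-V/def2-TZVP//B3LYP-D3(BJ)/def2-SVP in the gas phase was 1.3 kcal/mol too high, which counts as a hit.

I keep the structures and change the energy method. Going through the methods, level after level on the same structures (the saddle point and the minima on both sides, from B3LYP-D3(BJ)/def2-SVP), the barrier in electronic energy above the separated molecules in the gas phase reads 21.4 kcal/mol at B3LYP-D3(BJ)/def2-SVP, 19.2 kcal/mol at B3LYP-D3(BJ)/6-31G(d), 20.8 kcal/mol at M06-2X/6-31G(d), 24.9 kcal/mol at ωB97X-D/def2-TZVP and 22.7 kcal/mol at ωB97M-V/def2-TZVP.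

I take the shifts one at a time. Set against B3LYP-D3(BJ)/def2-SVP, B3LYP-D3(BJ)/6-31G(d)//B3LYP-D3(BJ)/def2-SVP lowers the barrier, counted from the separated molecules, by 2.2 kcal/mol; both barriers are in electronic energy in the gas phase. Next, set against B3LYP-D3(BJ)/def2-SVP, M06-2X/6-31G(d)//B3LYP-D3(BJ)/def2-SVP moves the barrier, counted from the separated molecules, by 0.6 kcal/mol: the two values count as about the same; both barriers are in electronic energy in the gas phase. Then, set against B3LYP-D3(BJ)/def2-SVP, ωB97X-D/def2-TZVP//B3LYP-D3(BJ)/def2-SVP raises the barrier, counted from the separated molecules, by 3.5 kcal/mol; both barriers are in electronic energy in the gas phase.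

Continuum media come last, one model at a time. Going from the gas phase to a conductor-like polarizable continuum model of acetonitrile at B3LYP-D3(BJ)/def2-SVP, in electronic energy, moves the barrier, counted from the separated molecules, by 0.6 kcal/mol: the two values count as about the same. Next, going from the gas phase to the SMD (solvation model based on density) continuum model of acetonitrile at B3LYP-D3(BJ)/def2-SVP, in electronic energy, moves the barrier, counted from the separated molecules, by 0.4 kcal/mol: the two values count as about the same. Then, going from the gas phase to a conductor-like polarizable continuum model of toluene at B3LYP-D3(BJ)/def2-SVP, in electronic energy, moves the barrier, counted from the separated molecules, by 0.3 kcal/mol: the two values count as about the same. Finally, going from the gas phase to the SMD (solvation model based on density) continuum model of toluene at B3LYP-D3(BJ)/def2-SVP, in electronic energy, moves the barrier, counted from the separated molecules, by 0.2 kcal/mol: the two values count as about the same.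

Now I go to where the step leads. The path ends with a reaction energy of 3.1 kcal/mol between the minima at the two ends of the path, in electronic energy at ωB97M-V/def2-TZVP//B3LYP-D3(BJ)/def2-SVP in the gas phase. The geometry's own method gives a reaction energy of 8.7 kcal/mol between the minima at the two ends of the path, in electronic energy at B3LYP-D3(BJ)/def2-SVP in the gas phase. The calculation also has a reaction energy of -6.3 kcal/mol between the separate, relaxed molecules of the two sides, in electronic energy at ωB97M-V/def2-TZVP//B3LYP-D3(BJ)/def2-SVP in the gas phase.

The blind forecast of -9.0 kcal/mol for the reaction energy in electronic energy between the separate, relaxed molecules of the two sides at ωB97M-V/def2-TZVP//B3LYP-D3(BJ)/def2-SVP in the gas phase was 2.7 kcal/mol too low.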